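`C/[CH:3]=[CH:6]/[CH:1]=[CH:9]/Cl.N#Cc1cccc([CH:2]=[O:8])c1`

Two molecules stand on the left, and each carries its substituents directly on atoms that must react. In the diene a methyl group sits on C3 and a chlorine on C9, and these two carbons are the ends of the chain C3, C6, C1, C9. In the other partner the aldehyde carbon C2 is double-bonded to the oxygen O8 and carries a benzene ring, with a cyano group in the meta position of that ring. The reaction as drawn is `C/[CH:3]=[CH:6]/[CH:1]=[CH:9]/Cl.N#Cc1cccc([CH:2]=[O:8])c1>>C[C@H:3]1[CH:6]=[CH:1][C@@H:9](Cl)[O:8][C@@H:2]1c1cccc(C#N)c1`.

Two bonds form, C3-C2 and C9-O8, so a six-membered ring closes with O8 between C9 and C2. As drawn, C2-O8, C3-C6 and C1-C9 each drop to a single bond, and C6-C1 rises to a double bond. The step drawn here, read from left to right, is a hetero-Diels-Alder reaction of a diene with a heterodienophile.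

The saddle point and the minima on both sides were optimised at B3LYP-D3(BJ)/def2-SVP in the gas phase, and every other level named below is a single point on those geometries. At the saddle point the reacting atoms form a ring of six atoms, and the transition state is exo. How high is the barrier to this saddle point, and how far does the number differ from level to level? What does the energy of the whole step come to at each of them?

Unless the sentence names something else, read every energy as electronic energy at B3LYP-D3(BJ)/def2-SVP in the gas phase and every barrier as measured from the separated molecules. The shifts come ahead of the barriers themselves. The nearest name to the geometry's own lacks the dispersion suffix and keeps the basis set. From B3LYP-D3(BJ)/def2-SVP to B3LYP/def2-SVP//B3LYP-D3(BJ)/def2-SVP the barrier, counted from the separated molecules, rises by 10.7 kcal/mol; both barriers are in electronic energy in the gas phase. A second name differs in the basis set alone, and there from B3LYP-D3(BJ)/def2-SVP to B3LYP-D3(BJ)/6-31G(d)//B3LYP-D3(BJ)/def2-SVP the barrier, counted from the separated molecules, moves by 0.4 kcal/mol: the two values count as about the same; both barriers are in electronic energy in the gas phase. Another functional enters next, on the basis set of that second neighbour: from B3LYP-D3(BJ)/def2-SVP to M06-2X/6-31G(d)//B3LYP-D3(BJ)/def2-SVP the barrier, counted from the separated molecules, rises by 2.0 kcal/mol; both barriers are in electronic energy in the gas phase. The same functional then appears with a third basis set, and from B3LYP-D3(BJ)/def2-SVP to M06-2X/def2-TZVP//B3LYP-D3(BJ)/def2-SVP the barrier, counted from the separated molecules, rises by 4.9 kcal/mol; both barriers are in electronic energy in the gas phase. Last stands a third functional on the basis set of the geometry's own level: from B3LYP-D3(BJ)/def2-SVP to PBE0-D3(BJ)/def2-SVP//B3LYP-D3(BJ)/def2-SVP the barrier, counted from the separated molecules, falls by 2.1 kcal/mol; both barriers are in electronic energy in the gas phase.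

The barriers themselves now stand side by side, in the same order of levels. On the geometries optimised at B3LYP-D3(BJ)/def2-SVP, the saddle point's and those of the minima on both sides, the barrier in electronic energy above the separated molecules in the gas phase comes to 21.2 kcal/mol at B3LYP-D3(BJ)/def2-SVP, 31.9 kcal/mol at B3LYP/def2-SVP, 20.8 kcal/mol at B3LYP-D3(BJ)/6-31G(d), 23.2 kcal/mol at M06-2X/6-31G(d), 26.1 kcal/mol at M06-2X/def2-TZVP and 19.1 kcal/mol at PBE0-D3(BJ)/def2-SVP.

The remaining question concerns the two ends of the path, with the separate reactants on one side and the product as drawn on the other. For the geometry's own level the calculation arrives at a reaction energy of -26.6 kcal/mol at B3LYP-D3(BJ)/def2-SVP in the gas phase, in electronic energy, between the separate, relaxed molecules of the two sides. The first neighbour in name stands at a reaction energy of -17.1 kcal/mol at B3LYP/def2-SVP//B3LYP-D3(BJ)/def2-SVP in the gas phase, in electronic energy, between the separate, relaxed molecules of the two sides. The neighbour with the other basis set has a reaction energy of -26.7 kcal/mol at B3LYP-D3(BJ)/6-31G(d)//B3LYP-D3(BJ)/def2-SVP in the gas phase, in electronic energy, between the separate, relaxed molecules of the two sides. The second functional, on that same basis set, comes to a reaction energy of -33.0 kcal/mol at M06-2X/6-31G(d)//B3LYP-D3(BJ)/def2-SVP in the gas phase, in electronic energy, between the separate, relaxed molecules of the two sides. With the third basis set it comes to a reaction energy of -27.8 kcal/mol at M06-2X/def2-TZVP//B3LYP-D3(BJ)/def2-SVP in the gas phase, in electronic energy, between the separate, relaxed molecules of the two sides. The third functional ends the row with a reaction energy of -34.3 kcal/mol at PBE0-D3(BJ)/def2-SVP//B3LYP-D3(BJ)/def2-SVP in the gas phase, in electronic energy, between the separate, relaxed molecules of the two sides.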